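On seeing the structures, the forecaster thought of a thermal cycloaddition of a carbonyl group across an alkene. The drawn reaction is `C/[CH:2]=[CH:8]\C.C[C:7](N)=[O:3]>>C[C@@:7]1(N)[O:3][C@@H:8](C)[C@H:2]1C`. Two new bonds close a four-membered ring: C7-C2 forms between the carbonyl carbon and one alkene carbon, and O3-C8 forms between the carbonyl oxygen and the other alkene carbon. In the drawn product C7 keeps its methyl and amino groups, while C2 and C8 each keep a methyl group. Partner A is `C/[CH:2]=[CH:8]\C`, which bears C2 and C8, and partner B is `C[C:7](N)=[O:3]`, which bears O3 and C7.

The forecaster reasoned that a ground-state ring closure of four electrons would be unfavourable in orbital terms. It expected the climb to exceed that of an allowed six-electron cycloaddition. The forecaster argued that the amino group on C7 would donate into the carbonyl group and that C7 would therefore be a poor electrophile. It also expected the alkene to be only a mild nucleophile. On the geometry, the forecaster pictured the alkene attacking the carbonyl carbon, with the oxygen expected to close on C8 afterwards. The carbon-carbon contact should then be the shorter of the two at the saddle point. The forecaster judged that both pi systems would be disrupted to a considerable degree. Its guess for the position of the transition state along the path was therefore central.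

The optimised saddle point is a ring of four reacting atoms and has a single imaginary frequency of 1021i cm-1. Geometry comes before energy in this discussion. For the carbon-carbon contact, the optimised structure has C7-C2 at 2.12 Å at the transition state. The forecast of 2.05 Å for C7-C2 came out 0.07 Å too short, which counts as a hit. The carbon-oxygen contact is the other distance at issue, and here the calculation finds O3-C8 at 1.90 Å. On that distance, the forecast of 2.25 Å for O3-C8 came out 0.35 Å too long. The guess that the carbon-carbon contact would be the shorter of the two does not hold. For reference, the finished ring shows C7-C2 at 1.57 Å at the product end of the path and O3-C8 at 1.44 Å.

Distances alone leave open how much bonding is present. A convention is needed at this point: the bond orders are of Wiberg's kind, in the IAO basis and the charges are IAO charges, at B3LYP-D3(BJ)/def2-SVP. By that measure, the bond order of C7-C2 at the transition state, 0.36, and that of O3-C8, 0.38, are about the same. The two former double bonds appear as C8-C2 with a bond order of 1.24 at the transition state and C7-O3 with a bond order of 1.15. The two forming bonds have made 39% of their change in bond order on average. As for where the saddle point lies, the blind forecast that the transition state would be central does not hold: this is an early transition state. The exchange of charge between the fragments is a separate matter: partner A has given up 0.05 e of charge at the transition state. The frontier orbitals can be read in either direction, and the gap from the HOMO of partner A to the LUMO of partner B at B3LYP-D3(BJ)/def2-SVP, 7.4 eV, and the gap from the HOMO of partner B to the LUMO of partner A at B3LYP-D3(BJ)/def2-SVP, 7.4 eV, are about the same.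

What remains is the height of the saddle point. As a convention for the energies, what follows is electronic energy at ωB97M-V/def2-TZVP on geometries from B3LYP-D3(BJ)/def2-SVP in the gas phase wherever nothing else is named, with each barrier counted from the complex of the two partners. A decomposition is available from the separated molecules: the 14.7 kcal/mol of electronic energy to distort partner A, the 20.7 kcal/mol of electronic energy to distort partner B and the electronic interaction energy of 23.4 kcal/mol between them add up to the barrier of 58.8 kcal/mol in electronic energy above the separated molecules at B3LYP-D3(BJ)/def2-SVP in the gas phase. Within it, the electronic distortion energy of partner B at B3LYP-D3(BJ)/def2-SVP in the gas phase, 20.7 kcal/mol, is larger than that of partner A, 14.7 kcal/mol. The product side of the path is characterised by a reaction energy in electronic energy between the minima at the two ends of the path at ωB97M-V/def2-TZVP//B3LYP-D3(BJ)/def2-SVP in the gas phase that comes to 10.7 kcal/mol. A second functional on the same geometries yields a barrier in electronic energy above the complex of the two partners at M06-2X/def2-TZVP//B3LYP-D3(BJ)/def2-SVP in the gas phase that comes to 66.8 kcal/mol. The reference value for the present comparison is a barrier in electronic energy above the complex of the two partners at ωB97M-V/def2-TZVP//B3LYP-D3(BJ)/def2-SVP in the gas phase that comes to 65.6 kcal/mol. The blind forecast of 52.0 kcal/mol for the barrier in electronic energy above the complex of the two partners at ωB97M-V/def2-TZVP//B3LYP-D3(BJ)/def2-SVP in the gas phase came out 13.6 kcal/mol too low.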